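The first thought on seeing `n12c(-c3ccc([N+]([O-])=O)cc3)c(nc1n[n:2]cc2)-c1ccc(OC)cc1.Fc1ccc([CH2:9][Br:1])cc1>>n1c(-c2ccc(cc2)OC)c(-c2ccc([N+]([O-])=O)cc2)n2c1n[n+:2]([CH2:9]c1ccc(F)cc1)cc2.[Br-:1]` is of charge: two neutral partners on the left, a cation and a bromide anion on the right. As drawn, the step is a substitution of halide by the ring nitrogen of a pyridine-type heteroarene. In the substrate, N2 is a ring nitrogen bonded to a second ring nitrogen, and the fused ring system bears a methoxyphenyl group and a nitrophenyl group. In the other partner, the benzylic carbon C9 carries the bromine, and a fluorine stands on the ring. N2-C9 forms and C9-Br1 breaks.

The forecaster reasoned that this separation of charge should weigh on the barrier. It expected help from the benzylic position, where the fluorophenyl ring should stabilise a cation-like transition state. Bromide should also be a good leaving group. The forecaster judged N2 a poor nucleophile, mistakenly blaming repulsion of its lone pair by the neighbouring nitrogen; such repulsion tends to raise nucleophilicity, and that nitrogen weakens N2 by inductive withdrawal instead. The electron-poor fused ring and the nitrophenyl group should offer N2 little help, and the remote methoxyphenyl group should give only slight compensation. The large fused cation should spread the positive charge, and bromide kept close to the hydrogens should offset part of the cost. The forecaster reasoned that little entropy should be lost between partners held together, so the free energy barrier should stay near the electronic one. For the geometry, the forecaster argued that separating the charges should require C9-Br1 to stretch. The weak nucleophile should need a close approach to N2-C9 before the ionic product could gain stabilisation, but the benzylic centre should tolerate a long forming bond.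

Coordinates and energies rest on the neural network potential OrbMol v2. Values are gas-phase free energy (low modes treated after Grimme, at 298 K and 1 atm), counted from the two partners' complex, save where noted. The climb comes out as a barrier of 32.7 kcal/mol. The blind forecast of 27.0 kcal/mol for the barrier was 5.7 kcal/mol too low. The path started from a single starting conformer.

The geometry of the saddle point comes next, and the optimised structure has an angle N2-C9-Br1 of 167° in the transition structure. Charges and Wiberg bond orders come from GFN2-xTB. The two changing bonds carry an N2-C9 bond order of 0.53 at the transition state and a C9-Br1 bond order of 0.26.

On the bromine side, the reactant has C9-Br1 measuring 1.96 Å in the path's first minimum, and the saddle point has C9-Br1 measuring 2.65 Å in the transition structure. The guess of 2.55 Å for C9-Br1 lay 0.10 Å too short. On the nitrogen side, the product has N2-C9 at 1.49 Å at the product end, and the saddle point has N2-C9 of length 1.86 Å in the transition structure. The forecast of 2.02 Å for N2-C9 came out 0.16 Å too long. The potential imitates ωB97M-V with def2-TZVPD.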